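In `Clc1cccc(-c2ccc[n:1]c2)c1.C[C:5](=[O:9])[O:2][OH:6]>>Clc1cccc(-c2ccc[n+:1]([O-:6])c2)c1.C[C:5]([OH:9])=[O:2]`, the reacting nitrogen N1 stands in a six-membered pyridine ring, flanked on either side by a ring carbon that bears hydrogen, and it carries neither hydrogen nor formal charge. The step drawn here, read from left to right, is an oxidation of a pyridine at nitrogen to its N-oxide by a peracid. A chlorophenyl ring is attached to the pyridine at a carbon next but one to N1, and its chlorine stands next but one to the carbon of the link between the two rings. The peracid is peracetic acid: C5 bears a methyl group, a double bond to O9 and a single bond to O2, while O2 is joined to O6, which carries H6. Two bonds form and two break. N1-O6 forms, with O6 as the oxygen that passes to the pyridine, and O6-O2 and O6-H6 both break. H6 is taken up by the other end of the acid, where H6-O9 forms. Within that acid, C5-O9 drops to a single bond and O2-C5 rises to a double bond. In the N-oxide, N1 bears a formal positive charge and O6, attached to nothing else, a formal negative charge. In the acetic acid, C5 bears the hydroxyl oxygen O9 and the carbonyl oxygen O2. Gas phase, electronic energies, barriers from the separated molecules; the geometries come from B3LYP-D3(BJ)/def2-SVP. The barrier of this step: 12.5 kcal/mol at B3LYP-D3(BJ)/def2-SVP; 23.1 kcal/mol at ωB97M-V/def2-TZVP; the move, +10.6 kcal/mol. Of its class 58 steps are computed alike: for them that move has a median of +10.6 kcal/mol, and eight of ten lie between +10.1 kcal/mol and +12.0 kcal/mol: this step lies inside that span. The class's median added to the barrier at B3LYP-D3(BJ)/def2-SVP estimates the barrier at ωB97M-V/def2-TZVP for a next step computed alike, 1.4 kcal/mol being the allowance: among the steps counted the allowance covered eight of ten or more. If nothing is added, this step's barrier at B3LYP-D3(BJ)/def2-SVP is 10.6 kcal/mol off the one at ωB97M-V/def2-TZVP; counting the median in, the sum is 23.1 kcal/mol, the distance 0.0 kcal/mol: within the allowance. The 58 steps counted include this step.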